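A: Start with `[H]/[N:2]=[C:7](\O)[CH2:1][CH:8]=O`. C7 carries a hydroxyl group and is doubly bonded to N2, which bears one hydrogen. C7 is also joined to the methylene carbon C1. C1 holds the formyl carbon C8, and C8 has its own oxygen.

B: And the product?

A: It is `O=[CH:8][NH:2][C:7](O)=[CH2:1]`. The formyl group has moved. C8-N2 forms and C1-C8 breaks. C1-C7 rises to a double bond and C7-N2 drops to a single bond.

B: So the reacting atoms are C1, C7, N2 and C8, a ring of four atoms at the transition state. What would one expect from the drawing alone?

A: A forecaster who saw only the structures reasoned that the lone pair on nitrogen would attack the electrophilic formyl carbon while the old carbon-carbon bond was still intact. It reasoned that the carbon end could leave well, since the electrons of the breaking bond would flow into a new double bond next to the hydroxyl oxygen. The forecaster expected C8-N2 to change before C1-C8, and it expected an addition followed by a cleavage, a path in two stages.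

B: What about the height and the place of the top?

A: The forecaster thought that the small ring and the short tether should make the barrier high. It expected the use of the lone pair and the carbonyl group to keep the barrier below that of a plain alkyl shift. The forecaster judged that the reaction would be mildly downhill with heavy bond reorganisation, so the transition state should be central.

B: Then let us walk the path. What are the conventions?

A: For the energies, the level is B3LYP-D3(BJ)/def2-SVP in the gas phase and the energies are given in electronic energy, unless something else is named; a barrier is counted from the minimum at the reactant end of the path. For the bonds, the bond orders are of Wiberg's kind, in the IAO basis and the charges are IAO charges.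

B: Where do the formyl carbon and its two partners stand on the way up?

A: In the calculation, 24% into the stretch of the path in which the bonds change, the electronic energy at B3LYP-D3(BJ)/def2-SVP in the gas phase stands at 25.9 kcal/mol above the minimum at the reactant end of the path; C8-N2 is 1.92 Å long (bond order 0.30), C1-C8 is 1.66 Å long (0.85).

B: Next I want the top itself. How high is it?

A: The computed path has a 39.6 kcal/mol barrier in electronic energy above the minimum at the reactant end of the path at B3LYP-D3(BJ)/def2-SVP in the gas phase. A single-point refinement on the same geometry yields a 41.9 kcal/mol barrier in electronic energy above the minimum at the reactant end of the path at ωB97M-V/def2-TZVP//B3LYP-D3(BJ)/def2-SVP in the gas phase.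

B: And the estimate?

A: On the height, the blind forecast of 35.0 kcal/mol for the barrier in electronic energy above the minimum at the reactant end of the path at B3LYP-D3(BJ)/def2-SVP in the gas phase came out 4.6 kcal/mol too low.

B: Where on the path does that top lie?

A: By the optimised path, the transition state lies at 47% of the stretch of the path in which the bonds change. The blind forecast that the transition state would be central holds: judged by how far the bond changes have come, the transition state is central.

B: Now look beyond the top, at the same two bonds to C8.

A: On the product side, 76% into the stretch of the path in which the bonds change, the electronic energy at B3LYP-D3(BJ)/def2-SVP in the gas phase stands at 18.8 kcal/mol above the minimum at the reactant end of the path; C8-N2 is 1.45 Å long (bond order 0.98), C1-C8 is 2.33 Å long (0.11).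

B: Does the profile show separate stages?

A: As to the profile's form, the blind forecast that the path would run in two stages does not hold: the path runs in one stage.

B: That leaves the sequence of the two bonds to C8.

A: Two markers exist: C8-N2 is half changed at 41% of the stretch of the path in which the bonds change, and C1-C8 is half changed at 50% of that stretch. The blind forecast that C8-N2 would change before C1-C8 along the path has the numbers leaning in its favour: they put C8-N2 ahead, though not by enough on every measure for a firm call.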